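In `CO[C:7]1=[CH:8][C@H:3](Oc2ccccc2)[C:2]1=O>>CO[C:7](/[CH:8]=[CH:3]/Oc1ccccc1)=[C:2]=O`, the bond C2-C3 has to break, while C2-C7, C8-C3 and C7-C8 have to change their order. As drawn, from left to right, this step is an electrocyclic ring opening of a cyclobutenone to a vinylketene.

The reactant, `CO[C:7]1=[CH:8][C@H:3](Oc2ccccc2)[C:2]1=O`, has a four-membered carbocycle whose ring atoms run C2, C3, C8, C7 and back to C2. C2 is the ring carbonyl carbon and bears a doubly bonded oxygen outside the ring. C7 and C8 are the two alkene carbons, joined by the double bond C7-C8. C7 bears a methoxy group, and C8 bears a hydrogen. C3 is the saturated ring carbon between C8 and C2. It bears a hydrogen and a phenoxy group, whose oxygen links it to an unsubstituted benzene ring. C3 is the one stereocentre of the molecule, and the drawing fixes its configuration.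

The single bond C2-C3 breaks, and the ring is lost. C2-C7, drawn as a single bond in the reactant, rises to a double bond. C8-C3, also drawn as a single bond, rises to a double bond. C7-C8 drops to a single bond. The methoxy group, the phenoxy group and the carbonyl oxygen keep their attachments throughout, and every bond to them stands as drawn on both sides.

The product, `CO[C:7](=[C:2]=O)/[CH:8]=[CH:3]/Oc1ccccc1`, is an open chain. Its new ketene unit has C2 doubly bonded to both its oxygen and C7, and C7 bears the methoxy group and C8. Its new alkene unit joins C8 and C3, each with one hydrogen. C3 bears the phenoxy group, which stands trans to C7 across C8-C3 as drawn, and C3 is a stereocentre no longer.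

B3LYP-D3(BJ)/def2-SVP for energies, geometries and harmonic frequencies alike, an ideal gas at 298.15 K and 1 atm; in this class one molecule passes through the saddle point, and barriers count from the reactant at its lowest located minimum. From electronic to Gibbs free energy a barrier adds three changes: zero-point energy, thermal enthalpy, and entropy times minus the temperature. 26.9 kcal/mol in electronic energy, 25.0 kcal/mol in free energy: a correction of -1.9 kcal/mol. One molecule keeps its translation and nearly all its rotation: the entropy term alone comes to -0.2 kcal/mol. Over 606 counted reactions of the class: a median of -1.8 kcal/mol, -2.4 kcal/mol to -1.3 kcal/mol for four in five; here it lies inside that range. For a further reaction of the class: its electronic barrier less 1.8 kcal/mol, margin 0.6 kcal/mol: enough in at least four of five counted reactions. For this reaction the median correction gives 25.1 kcal/mol, the computed barrier 25.0 kcal/mol: a gap of 0.1 kcal/mol, inside the margin.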